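`C1[CH2:4][CH:2]1[CH2:6][C:1]#[N:9]`

Two bonds have to break and one has to form: C4-H4 breaks, C6-C2 breaks, and N9-H4 forms. The reactant `C1[CH2:4][CH:2]1[CH2:6][C:1]#[N:9]` carries a cyanomethyl group on the three-membered ring. C2 is the ring carbon that holds the methylene C6, C4 is its ring neighbour and bears H4, and the cyano carbon C1 links C6 to the terminal nitrogen N9. When H4 passes from C4 to N9 and the link between C6 and C2 is cut, the molecule falls into two fragments. In the ring fragment `C1[CH:4]=[CH:2]1` C2-C4 rises to a double bond. In the open fragment `[NH:9]=[C:1]=[CH2:6]` C1-C6 rises to a double bond, and N9-C1 is drawn as a double bond where the reactant has a triple bond. Counting round the reacting atoms N9, C1, C6, C2, C4 and H4 gives the ring of six atoms that they form at the saddle point.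

The saddle point and the minima on both sides of it were optimised at B3LYP-D3(BJ)/def2-SVP in the gas phase, and every other level is a single point on those geometries. Three questions are open. How high is the barrier at the geometry's own level? What do the other levels make of the same saddle point? How much does the reaction energy move with the level? A convention comes before the energies: unless something else is named, an energy here is an electronic energy at B3LYP-D3(BJ)/def2-SVP in the gas phase, and a barrier is counted from the minimum at the reactant end of the path.

For the climb to the saddle point, the calculation gives that the barrier in electronic energy above the minimum at the reactant end of the path in the gas phase, always with the saddle point and the minima on both sides as optimised at B3LYP-D3(BJ)/def2-SVP, comes to 82.2 kcal/mol at B3LYP-D3(BJ)/def2-SVP, 83.4 kcal/mol at B3LYP/def2-SVP, 87.7 kcal/mol at M06-2X/def2-TZVP and 89.1 kcal/mol at ωB97M-V/def2-TZVP.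

The reaction energies are taken in the same order of levels. At the geometry's own level the calculation gives a reaction energy of 71.1 kcal/mol in electronic energy between the minima at the two ends of the path at B3LYP-D3(BJ)/def2-SVP in the gas phase. The second level gives a reaction energy of 70.1 kcal/mol in electronic energy between the minima at the two ends of the path at B3LYP/def2-SVP//B3LYP-D3(BJ)/def2-SVP in the gas phase. The third gives a reaction energy of 72.3 kcal/mol in electronic energy between the minima at the two ends of the path at M06-2X/def2-TZVP//B3LYP-D3(BJ)/def2-SVP in the gas phase. The fourth gives a reaction energy of 73.5 kcal/mol in electronic energy between the minima at the two ends of the path at ωB97M-V/def2-TZVP//B3LYP-D3(BJ)/def2-SVP in the gas phase.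

There remain the shifts of the barrier against the geometry's own level. According to the calculation, going from B3LYP-D3(BJ)/def2-SVP to B3LYP/def2-SVP//B3LYP-D3(BJ)/def2-SVP, in electronic energy in the gas phase, raises the barrier, counted from the minimum at the reactant end of the path, by 1.2 kcal/mol. Next in the order, going from B3LYP-D3(BJ)/def2-SVP to M06-2X/def2-TZVP//B3LYP-D3(BJ)/def2-SVP, in electronic energy in the gas phase, raises the barrier, counted from the minimum at the reactant end of the path, by 5.4 kcal/mol. Finally, going from B3LYP-D3(BJ)/def2-SVP to ωB97M-V/def2-TZVP//B3LYP-D3(BJ)/def2-SVP, in electronic energy in the gas phase, raises the barrier, counted from the minimum at the reactant end of the path, by 6.9 kcal/mol.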